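Step as drawn: `C/[N+:5]([O-:4])=[CH:9]/c1cccc(Cl)c1.C/[CH:8]=[CH:2]\C=O>>C[N:5]1[O:4][C@H:2](C=O)[C@H:8](C)[C@@H:9]1c1cccc(Cl)c1`. Reading the left side: N5 carries a methyl group and O4, with the formal plus charge on N5 and the formal minus charge on O4. N5 is double-bonded to C9, which carries a chlorophenyl ring and one hydrogen. In the other molecule C8 and C2 are joined by a double bond; C8 carries a methyl group and C2 carries the formyl group.

The step drawn here, read from left to right, is a 1,3-dipolar cycloaddition of a nitrone to an alkene.

On the right, C9-C8 and O4-C2 are new bonds, and C9, C8, C2, O4 and N5 make up a five-membered ring. Bookkeeping for the old bonds: C9-N5 drops to a single bond, and C8-C2 drops to a single bond. The formyl group ends up on the ring carbon bonded to O4, and the methyl group on the ring carbon bonded to C9.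

The transition state in these notes is exo, with the formyl group as reference, and s-cis at the carbonyl group on C2; its reacting atoms form a ring of five atoms. This saddle point and the minima on both sides were optimised at B3LYP-D3(BJ)/def2-SVP, in the gas phase. Every other level below is a single point on those geometries.

Open questions for later me: how high is the barrier at the level of the optimisation, what does each single-point level give for it, and what does each give for the reaction energy?

Convention for these notes: unless something else is named, an energy here is an electronic energy at B3LYP-D3(BJ)/def2-SVP in the gas phase and a barrier is counted from the separated molecules.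

The saddle point sits at a barrier of 10.5 kcal/mol above the separated molecules, in electronic energy at B3LYP-D3(BJ)/def2-SVP in the gas phase. Across the step the calculation has a reaction energy of -21.5 kcal/mol between the separate, relaxed molecules of the two sides, in electronic energy at B3LYP-D3(BJ)/def2-SVP in the gas phase.

Now the single points that keep the functional of the optimisation and swap the basis set. One of them places the saddle point at a barrier of 10.0 kcal/mol above the separated molecules, in electronic energy at B3LYP-D3(BJ)/6-31G(d)//B3LYP-D3(BJ)/def2-SVP in the gas phase. The step comes out with a reaction energy of -23.0 kcal/mol between the separate, relaxed molecules of the two sides, in electronic energy at B3LYP-D3(BJ)/6-31G(d)//B3LYP-D3(BJ)/def2-SVP in the gas phase. From B3LYP-D3(BJ)/def2-SVP to B3LYP-D3(BJ)/6-31G(d)//B3LYP-D3(BJ)/def2-SVP the barrier, counted from the separated molecules, moves by 0.5 kcal/mol: the two values count as about the same; both barriers are in electronic energy in the gas phase.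

The second basis set yields a barrier of 16.2 kcal/mol above the separated molecules, in electronic energy at B3LYP-D3(BJ)/def2-TZVP//B3LYP-D3(BJ)/def2-SVP in the gas phase. For the step there is a reaction energy of -15.7 kcal/mol between the separate, relaxed molecules of the two sides, in electronic energy at B3LYP-D3(BJ)/def2-TZVP//B3LYP-D3(BJ)/def2-SVP in the gas phase. From B3LYP-D3(BJ)/def2-SVP to B3LYP-D3(BJ)/def2-TZVP//B3LYP-D3(BJ)/def2-SVP the barrier, counted from the separated molecules, rises by 5.7 kcal/mol; both barriers are in electronic energy in the gas phase.

Next comes the other functional, in the same two basis sets. Its first single point yields a barrier of 11.2 kcal/mol above the separated molecules, in electronic energy at M06-2X/6-31G(d)//B3LYP-D3(BJ)/def2-SVP in the gas phase. The step comes out with a reaction energy of -33.7 kcal/mol between the separate, relaxed molecules of the two sides, in electronic energy at M06-2X/6-31G(d)//B3LYP-D3(BJ)/def2-SVP in the gas phase. From B3LYP-D3(BJ)/def2-SVP to M06-2X/6-31G(d)//B3LYP-D3(BJ)/def2-SVP the barrier, counted from the separated molecules, moves by 0.7 kcal/mol: the two values count as about the same; both barriers are in electronic energy in the gas phase.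

The last single point places the saddle point at a barrier of 16.7 kcal/mol above the separated molecules, in electronic energy at M06-2X/def2-TZVP//B3LYP-D3(BJ)/def2-SVP in the gas phase. For the step it has a reaction energy of -27.4 kcal/mol between the separate, relaxed molecules of the two sides, in electronic energy at M06-2X/def2-TZVP//B3LYP-D3(BJ)/def2-SVP in the gas phase. From B3LYP-D3(BJ)/def2-SVP to M06-2X/def2-TZVP//B3LYP-D3(BJ)/def2-SVP the barrier, counted from the separated molecules, rises by 6.2 kcal/mol; both barriers are in electronic energy in the gas phase.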